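Which bonds change in this step, `COc1cccc(/[CH:6]=[CH:8]\[CH2:9][O:5][C:3](C(F)(F)F)=[NH:7])c1>>COc1cccc([C@@H:6]([CH:8]=[CH2:9])[NH:7][C:3](C(F)(F)F)=[O:5])c1`, and what does its barrier come to in two kinds of calculation?

N7-C6 has to be made and O5-C9 has to be broken. The step drawn here, read from left to right, is a [3,3]-sigmatropic rearrangement of an allylic imidate to an amide (the Overman type). Let us take the left side slowly. The reactant carries a benzene ring with two substituents meta to each other: a methoxy group and a chain that starts at C6. C6 bears one hydrogen and is joined by a double bond to C8, which also bears one hydrogen. That double bond is drawn cis, with the benzene ring and C9 on the same side. C9 is a methylene carbon, bonded to C8 and to O5. O5 links the chain to C3, and C3 carries the trifluoromethyl group and a double bond to N7, which bears one hydrogen. N7 and C6 stand at the two ends of a chain of six atoms: N7, C3, O5, C9, C8, C6. At the saddle point these reacting atoms form a ring of six atoms, in a chair shape. Beside the two bonds already named, four others change their order: C3-O5 rises to a double bond, N7-C3 drops to a single bond, C9-C8 rises to a double bond, and C8-C6 drops to a single bond. What is new in the product is an amide, with O5 as the carbonyl oxygen on C3, and a stereocentre at C6, which bears the benzene ring, one hydrogen, N7 and a vinyl group ending in the methylene C9.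

Geometries from B3LYP-D3(BJ)/def2-SVP; on them electronic energies in the gas phase, barriers from the reactant at its lowest located minimum. 41.9 kcal/mol at M06-2X/def2-TZVP, 39.4 kcal/mol at ωB97M-V/def2-TZVP: this step's barrier moves by -2.5 kcal/mol between the two. The 122 steps of its class computed alike show -2.0 kcal/mol in the median for that change, eight of ten between -3.0 kcal/mol and -1.3 kcal/mol: this step lies inside that span. The barrier at M06-2X/def2-TZVP with the class's median added came within 1.0 kcal/mol of the barrier at ωB97M-V/def2-TZVP in eight of ten or more of these steps: allow for as much on a next step of the class. For this step too the sum came within the allowance: 39.9 kcal/mol, 0.5 kcal/mol from its barrier at ωB97M-V/def2-TZVP; with nothing added the two barriers lie 2.5 kcal/mol apart; this step is itself among the 122 steps counted.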